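`CCC/[C:2](C)=[S+:5]/[O-:4].c1cncc([C:8]#[CH:3])c1`

The single change between the two reactions is the group on C8 of the alkyne: a 3-pyridyl ring in `[CH:3]#[C:8]c1cccnc1` and an isopropyl group in `[CH:3]#[C:8]C(C)C`. The other reactant, `CCC/[C:2](C)=[S+:5]/[O-:4]`, is the same in both. Its carbon C2 bonds to C8 and its oxygen O4 bonds to C3, the terminal carbon of the triple bond, so C2-C8 and O4-C3 form and a ring of five atoms closes through C2, S5, O4, C3 and C8. The varied group therefore stands directly on an atom that gains a bond, and next to C3, the atom that gains the other. What does the exchange of this one group do to the barrier? What happens at the transition state to C2-C8, at the carbon that carries the group, and to O4-C3 at the other end of the triple bond?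

Throughout, barriers are counted from the separated molecules; unless something else is named they are given in electronic energy, in the gas phase, at ωB97M-V/def2-TZVP//B3LYP-D3(BJ)/def2-SVP. In the calculation, from the isopropyl member to the 3-pyridyl member the barrier in electronic energy above the separated molecules at ωB97M-V/def2-TZVP//B3LYP-D3(BJ)/def2-SVP in the gas phase goes down by 2.3 kcal/mol, from 26.1 kcal/mol to 23.8 kcal/mol.

Now the two saddle points, one bond at a time. The group stands on C8. The bond to ask about next is C2-C8. In the optimised structures, C2-C8 at the transition state of the isopropyl member, 2.31 Å, is shorter than that bond at the transition state of the 3-pyridyl member, 2.47 Å. The bond orders are of Wiberg's kind, in the IAO basis, at B3LYP-D3(BJ)/def2-SVP. In those terms, the share of its change in bond order that C2-C8 has made at the transition state of the isopropyl member, 32%, is larger than that at the transition state of the 3-pyridyl member, 25%.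

The other new bond is O4-C3, at the neighbour of the substituted carbon. For this bond, O4-C3 at the transition state of the isopropyl member, 2.05 Å, is longer than that bond at the transition state of the 3-pyridyl member, 1.90 Å. Its bond order gives the second measure: the share of its change in bond order that O4-C3 has made at the transition state of the isopropyl member, 32%, is smaller than that at the transition state of the 3-pyridyl member, 39%.

How evenly do the two new bonds grow within one structure? For the isopropyl case, C2-C8 and O4-C3 are about equally far along at the transition state of the isopropyl member. As for the place of the saddle point on the path, the transition state is early in both members.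

The step ends in `CCC[C@]1(C)SOC=C1c1cccnc1` for one member and in `CCC[C@@]1(C)SOC=C1C(C)C` for the other. Comparing the two ends of the path, the reaction energy in electronic energy between the separate, relaxed molecules of the two sides at ωB97M-V/def2-TZVP//B3LYP-D3(BJ)/def2-SVP in the gas phase for the isopropyl member, -45.3 kcal/mol, is higher than that for the 3-pyridyl member, -46.4 kcal/mol. From the calculation that gave the geometries, the barrier in electronic energy above the separated molecules at B3LYP-D3(BJ)/def2-SVP in the gas phase for the isopropyl member, 15.9 kcal/mol, is higher than that for the 3-pyridyl member, 12.3 kcal/mol.

Does the O4-C3 distance at the transition state go along with the barrier here?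

In this pair the lower barrier in electronic energy above the separated molecules at ωB97M-V/def2-TZVP//B3LYP-D3(BJ)/def2-SVP in the gas phase goes with the shorter O4-C3 distance at the transition state.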